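Which atoms join when this open chain closes, and what sits on them?

Good question; start at the two ends of the chain in `C/[N:6]=[CH:5]/[CH-:9][N+:3]#[C:1]C1CCC1>>C[n:6]1[cH:5][cH:9][n:3][c:1]1C1CCC1`: a methyl group sits on N6, and a cyclobutyl group sits on C1.

As drawn, from left to right, this step is a ring closure of a C-imidoyl nitrile ylide to an imidazole.

Now take the chain atom by atom. N6 has a double bond to C5, a carbon with one hydrogen. C5 is joined to C9, which also carries one hydrogen and has a formal negative charge. C9 is bonded to N3, which has a formal positive charge and a triple bond to C1. The two ends of the chain are therefore N6 and C1.

The product `Cn1ccnc1C1CCC1` has a five-membered ring of two nitrogens and three carbons, and it carries no formal charges.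

The new bond C1-N6 forms and closes that ring. C5-N6 drops to a single bond, and C9-C5 rises to a double bond. C1-N3, a triple bond in the reactant, is a double bond in the product as drawn.

Every structure stays as optimised in the gas phase; a solvent model changes the energy alone; the level is B3LYP-D3(BJ)/def2-SVP throughout, and the kind of energy is electronic; the zero of every barrier is the reactant at its lowest located minimum. This step's barrier is 2.1 kcal/mol in the gas phase and 2.5 kcal/mol in a conductor-like polarizable continuum model of toluene: the change of medium shifts the barrier by +0.4 kcal/mol. Across the 77 steps counted in this class, a median shift of +0.5 kcal/mol is found, and a span of +0.2 kcal/mol to +0.7 kcal/mol for eight of ten; this step belongs to those counted and lies within that span. When a further step of the class is taken up, the barrier in the conductor-like model of toluene is estimated as the one in the gas phase plus 0.5 kcal/mol, plus or minus 0.3 kcal/mol (so far does the span reach from its median); what the margin covers is the shift's spread among the counted steps, not a model's error; with 0.3 kcal/mol of margin on 0.5 kcal/mol, eight cases of ten share the sign of the shift, while its size runs from +0.2 kcal/mol to +0.7 kcal/mol: which way is settled, how far is not. This step's barrier by the rule is 2.1 kcal/mol plus 0.5 kcal/mol, which is 2.6 kcal/mol; in the conductor-like model of toluene the calculation finds 2.5 kcal/mol; the gap, 0.1 kcal/mol, lies inside the margin; had nothing been added, 0.4 kcal/mol would lie between the two.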